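Student: I am given `O=C(C[C:8](=[O:3])[CH2:6][SiH3:5])C(F)(F)F>>O=C(C[C:8]([O:3][SiH3:5])=[CH2:6])C(F)(F)F`, so how high is the barrier, and what does the transition state look like?

Tutor: Let us go through it the way somebody did who had only the structures. On seeing them, the forecaster pictured a ring of Si5, C6, C8 and O3 at the transition state, with silicon bridging the two ends in a roughly pentacoordinate arrangement.

As drawn, from left to right, this step is a 1,3-shift of a silyl group from carbon to oxygen.

Look at the drawing with me. In the reactant Si5 is bonded to C6, C6 is bonded to C8, and C8 carries O3 as a carbonyl oxygen. C8 is linked through a methylene group to a second carbonyl carbon, which bears the trifluoromethyl group. In the product Si5 is bonded to O3. So Si5-O3 forms and Si5-C6 breaks, while C8-O3 drops to a single bond and C6-C8 rises to a double bond.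

Now the reasoning about energy. The forecaster argued that silicon would tolerate such bridging well. It reasoned that the strong silicon-oxygen bond would make the step clearly downhill. The forecaster reasoned that a migration across this ring would still cost energy, because the carbon-silicon-oxygen angle would have to close and the forming and breaking bonds would be long and weak at the saddle point. It thought the trifluoroacetyl group beyond the methylene link would lower the barrier a little by drawing electron density away. From these points the forecaster inferred a figure for the barrier.

Then the reasoning about the shape. The forecaster reasoned that a downhill step with silicon bridging symmetrically should put the transition state in the middle of the path. Si5-C6 should be stretched there, and Si5-O3 should be fairly short already. The forecaster assumed a definite length for each of the two.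

Let us take the questions in turn: the height of the climb, then the two bonds to silicon, then the place of the saddle point on the path.

Energies are given in electronic energy at ωB97M-V/def2-TZVP//B3LYP-D3(BJ)/def2-SVP in the gas phase, unless something else is named, and a barrier is counted from the minimum at the reactant end of the path. The whole step comes with a reaction energy of -8.6 kcal/mol in electronic energy between the minima at the two ends of the path at ωB97M-V/def2-TZVP//B3LYP-D3(BJ)/def2-SVP in the gas phase. For the climb, the calculation gives a barrier in electronic energy above the minimum at the reactant end of the path at ωB97M-V/def2-TZVP//B3LYP-D3(BJ)/def2-SVP in the gas phase that comes to 28.9 kcal/mol. The blind forecast of 37.0 kcal/mol for the barrier in electronic energy above the minimum at the reactant end of the path at ωB97M-V/def2-TZVP//B3LYP-D3(BJ)/def2-SVP in the gas phase was 8.1 kcal/mol too high.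

Next, the bond that breaks. It starts from an Si5-C6 distance of 1.90 Å at the reactant end of the path and reaches an Si5-C6 distance of 2.27 Å at the transition state. The forecast of 2.25 Å for Si5-C6 was 0.02 Å too short, which counts as a hit.

Now the bond that forms. The optimised saddle point has an Si5-O3 distance of 1.95 Å. The forecast of 1.95 Å for Si5-O3 was exactly right, which counts as a hit. The finished bond comes out with an Si5-O3 distance of 1.69 Å at the product end of the path.

Lengths describe single bonds, so let us also ask about the charges and how far each bond has come. The charges are IAO charges and the bond orders are of Wiberg's kind, in the IAO basis, at B3LYP-D3(BJ)/def2-SVP. Silicon carries 0.64 e on Si5 at the reactant end of the path and 0.76 e on Si5 at the transition state. The oxygen has -0.38 e on O3 at the reactant end of the path and -0.48 e on O3 at the transition state. The carbon that silicon leaves has -0.58 e on C6 at the reactant end of the path and -0.53 e on C6 at the transition state.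

The two bonds to silicon show an Si5-O3 bond order of 0.43 and an Si5-C6 bond order of 0.41. The other two bonds of the ring show a C6-C8 bond order of 1.37 and a C8-O3 bond order of 1.39. Si5-O3 has made 56% of its change in bond order, and Si5-C6 has made 55% of its change in bond order. The two forming and breaking bonds have made 55% of their change in bond order on average. As to the place of the saddle point on the path, the blind forecast that the transition state would be central holds: the saddle point is central.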